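Look at what is drawn: `CC(C)(C1CCC1)[c:4]1[n:7][s:9][c:2](=O)[o:3]1>>CC(C)(C1CCC1)[C:4]#[N+:7][S-:9].O=[C:2]=[O:3]`. What sits on the reacting atoms? C4 carries a quaternary carbon, and that carbon bears two methyl groups and a cyclobutyl ring. The five-membered ring runs from C4 through N7, S9, C2 and O3 and back to C4. C2 is the carbonyl carbon, with its exocyclic oxygen, while N7 and S9 carry no substituent at all.

As drawn, from left to right, this step is a loss of carbon dioxide from a 1,3,4-oxathiazol-2-one to a nitrile sulfide.

Which bonds change? Two bonds break as drawn, C4-O3 and S9-C2. C2-O3 rises to a double bond, and C4-N7 is drawn as a triple bond in the nitrile sulfide.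

What would you predict from the structures alone? The forecaster reasoned that breaking two sigma bonds at once while the pi system reorganises would be costly. The forecaster expected the formation of carbon dioxide to drive the reaction forward. It reasoned that the nitrile sulfide would be a high-energy product with a poorly stabilised charge on sulfur. It concluded that the two effects would roughly cancel and that the separated molecules should end slightly downhill.

For everything that comes next, the level is ωB97M-V/def2-TZVP//B3LYP-D3(BJ)/def2-SVP in the gas phase and the energies are given in electronic energy, unless something else is named; a barrier is counted from the reactant at its lowest located minimum.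

So how high is the saddle point? The calculation finds a barrier of 36.9 kcal/mol in electronic energy above the reactant at its lowest located minimum at ωB97M-V/def2-TZVP//B3LYP-D3(BJ)/def2-SVP in the gas phase. The blind forecast of 34.0 kcal/mol for the barrier in electronic energy above the reactant at its lowest located minimum at ωB97M-V/def2-TZVP//B3LYP-D3(BJ)/def2-SVP in the gas phase lies 2.9 kcal/mol under the calculated value.

Is that the only number you could quote? Start from this bare electronic energy and change the kind of energy. With zero-point energy included, you have a barrier of 34.9 kcal/mol in electronic energy with zero-point energy above the reactant at its lowest located minimum at ωB97M-V/def2-TZVP//B3LYP-D3(BJ)/def2-SVP in the gas phase. Enthalpy comes next, with a barrier of 35.4 kcal/mol in enthalpy above the reactant at its lowest located minimum at ωB97M-V/def2-TZVP//B3LYP-D3(BJ)/def2-SVP in the gas phase.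

And the free energy of activation? It is the gap between the transition state and the reactant that enters a rate constant. The harmonic treatment brings a barrier of 34.5 kcal/mol in free energy (harmonic, 1 atm) above the reactant at its lowest located minimum at ωB97M-V/def2-TZVP//B3LYP-D3(BJ)/def2-SVP in the gas phase. Change the low-mode treatment and the standard state, and you arrive at a barrier of 34.4 kcal/mol in free energy (low modes after Grimme, 1 M) above the reactant at its lowest located minimum at ωB97M-V/def2-TZVP//B3LYP-D3(BJ)/def2-SVP in the gas phase.

Now hold the geometries still and change the method. Keeping the structures of the saddle point and of the minima on both sides as B3LYP-D3(BJ)/def2-SVP gave them, the barrier in electronic energy above the reactant at its lowest located minimum in the gas phase is 31.1 kcal/mol at B3LYP-D3(BJ)/def2-SVP, 37.1 kcal/mol at M06-2X/6-31G(d), 37.0 kcal/mol at PBE0-D3(BJ)/def2-TZVP, 36.5 kcal/mol at ωB97X-D/def2-TZVP and 36.9 kcal/mol at ωB97M-V/def2-TZVP.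

Last, turn to the surroundings. Going from the gas phase to the SMD (solvation model based on density) continuum model of acetonitrile at B3LYP-D3(BJ)/def2-SVP, in electronic energy, lowers the barrier, counted from the reactant at its lowest located minimum, by 2.2 kcal/mol. Turn to the other solvent and going from the gas phase to the SMD (solvation model based on density) continuum model of toluene at B3LYP-D3(BJ)/def2-SVP, in electronic energy, lowers the barrier, counted from the reactant at its lowest located minimum, by 1.2 kcal/mol.

Where does the step lead? The step has a 14.0 kcal/mol reaction energy in electronic energy between the minima at the two ends of the path at ωB97M-V/def2-TZVP//B3LYP-D3(BJ)/def2-SVP in the gas phase. The products carry a 19.9 kcal/mol reaction energy in electronic energy between the separate, relaxed molecules of the two sides at ωB97M-V/def2-TZVP//B3LYP-D3(BJ)/def2-SVP in the gas phase. The blind forecast of -3.0 kcal/mol for the reaction energy in electronic energy between the separate, relaxed molecules of the two sides at ωB97M-V/def2-TZVP//B3LYP-D3(BJ)/def2-SVP in the gas phase lies 22.9 kcal/mol under the calculated value.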